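Which bonds have to be made and broken, by atom label, in the step `C[C:2]#[N+:6][CH-:5]/[C:3](C1CC1)=[N:8]/C>>C[c:2]1[n:6][cH:5][c:3](C2CC2)[n:8]1C`?

The step drawn here, read from left to right, is a ring closure of a C-imidoyl nitrile ylide to an imidazole.

C2-N8 is the one new bond that has to be made, and no bond between the labelled atoms has to be broken outright. The remaining changes lie in the multiplicity of bonds that stay in place. The reactant is an open-chain nitrile ylide whose reacting atoms run in the sequence C2, N6, C5, C3, N8, with C2 and N8 at the two ends of that sequence. Its drawing puts a formal positive charge on N6 and a formal negative charge on C5. In it, C2-N6 is a triple bond, C5-C3 a single bond and C3-N8 a double bond. The product is an imidazole, a neutral five-membered ring closed by C2-N8. In a Kekulé drawing of that ring, C2-N6 drops to a double bond, C5-C3 rises to a double bond and C3-N8 drops to a single bond. The new bond joins C2, which bears a methyl group, to N8, which bears a second methyl group. The cyclopropyl group stands on C3, and C5 carries one hydrogen.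

The two reaction energies told here are taken between the reactant and the product, each at its lowest located minimum, as the product side's energy less the reactant side's; in this class one molecule becomes another; a single level serves throughout, B3LYP-D3(BJ)/def2-SVP in the gas phase, for geometries and harmonic frequencies too; free energies are for ideal gases at 298.15 K, each species at 1 atm. This step's reaction energy is -63.1 kcal/mol in electronic energy and -58.8 kcal/mol in free energy: a correction of +4.3 kcal/mol. Of this correction +2.2 kcal/mol is zero-point energy and thermal enthalpy and +2.1 kcal/mol the entropy term. Over all 14,077 computed steps in which one molecule becomes another, whatever their class, none larger than 26 non-hydrogen atoms, around a median of 0.0 kcal/mol, four in five of the corrections lie from -1.7 kcal/mol to +2.8 kcal/mol; for a step whose class is not counted, that gives: the electronic reaction energy as it stands, margin 2.8 kcal/mol. Among 43 counted steps of this class the median correction is +4.9 kcal/mol; +4.0 kcal/mol to +5.7 kcal/mol holds four in five; the step told here stands inside that range. The reaction energy in free energy of a further step of this class is estimated by its electronic reaction energy plus 4.9 kcal/mol, the margin being 0.9 kcal/mol, as far as that range reaches from the median; the two margins come from how far the corrections scatter; the error of the level itself is in neither. Here the rule by the count of molecules leaves -63.1 kcal/mol as it stands, and the calculation gives -58.8 kcal/mol: a gap of 4.3 kcal/mol, outside that rule's margin of 2.8 kcal/mol. By the class's median, -63.1 kcal/mol plus 4.9 kcal/mol, the estimate for this step is -58.2 kcal/mol: a gap of 0.6 kcal/mol to the computed -58.8 kcal/mol, inside the class's margin of 0.9 kcal/mol; on this step the class's rule is the closer of the two.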